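Let us put the step on the board and read it slowly: `FC(F)[C:8]#[N+:9][S-:2].C/[CH:6]=[N:5]/c1ccccc1>>C[C@H:6]1[C:8](C(F)F)=[N:9][S:2][N:5]1c1ccccc1`. On the left, the difluoromethyl group sits on C8, and C8 is bonded to N9, which in turn carries S2. As drawn, N9 has the formal positive charge and S2 the formal negative charge. In the partner, C6 bears a methyl group and a hydrogen, and N5 bears a phenyl ring. Now we look across the arrow. C8-C6 forms, and S2-N5 forms. C6-N5 drops to a single bond, and C8-N9, a triple bond on the left, is drawn double on the right. The product holds a ring of five atoms, with the phenyl ring still on N5 and the methyl group still on C6.

As drawn, from left to right, this step is a 1,3-dipolar cycloaddition of a nitrile sulfide to an imine. This way round is computed here as a rival to the other one; whether partners of these two kinds take it in an experiment is not said here.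

The saddle point and the minima on both sides were optimised at B3LYP-D3(BJ)/def2-SVP, and each other level we discuss is a single point on those geometries. So we have three questions for the board. How high is the barrier to this step? How much energy lies between the two sides? And how far do those two numbers differ from level to level?

Unless something else is named, an energy here is an electronic energy at B3LYP-D3(BJ)/def2-SVP in the gas phase, and a barrier is counted from the separated molecules. We begin where the geometries were found, and the calculation gives a barrier in electronic energy above the separated molecules at B3LYP-D3(BJ)/def2-SVP in the gas phase that comes to 3.4 kcal/mol. Across the arrow we write a reaction energy of -35.3 kcal/mol in electronic energy between the separate, relaxed molecules of the two sides at B3LYP-D3(BJ)/def2-SVP in the gas phase.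

Now the first single point, where we find a barrier in electronic energy above the separated molecules at B3LYP/6-31G(d)//B3LYP-D3(BJ)/def2-SVP in the gas phase that comes to 13.6 kcal/mol. Beside it on the board goes a reaction energy of -24.5 kcal/mol in electronic energy between the separate, relaxed molecules of the two sides at B3LYP/6-31G(d)//B3LYP-D3(BJ)/def2-SVP in the gas phase. Set against B3LYP-D3(BJ)/def2-SVP, B3LYP/6-31G(d)//B3LYP-D3(BJ)/def2-SVP raises the barrier, counted from the separated molecules, by 10.2 kcal/mol, both in electronic energy in the gas phase.

We turn to the second single point, which brings a barrier in electronic energy above the separated molecules at M06-2X/6-31G(d)//B3LYP-D3(BJ)/def2-SVP in the gas phase that comes to 9.3 kcal/mol. Its entry for the two sides is a reaction energy of -40.2 kcal/mol in electronic energy between the separate, relaxed molecules of the two sides at M06-2X/6-31G(d)//B3LYP-D3(BJ)/def2-SVP in the gas phase. Set against B3LYP-D3(BJ)/def2-SVP, M06-2X/6-31G(d)//B3LYP-D3(BJ)/def2-SVP raises the barrier, counted from the separated molecules, by 5.9 kcal/mol, both in electronic energy in the gas phase.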